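For the reaction `COC(=O)C[C@H:4]1O[CH2:5][CH:9]=[CH:1]1>>COC(=O)C[c:4]1o[cH:5][cH:9][cH:1]1.[H][H]`, which bonds have to be made and broken, and what barrier does the step have?

The step drawn here, read from left to right, is a loss of dihydrogen from a five-membered ring (a 1,4-elimination across the ring).

The bond to be made is H4-H5, and the two bonds to be broken are C4-H4 and C5-H5. Three further bonds change their order: C4-C1 rises to a double bond, C9-C5 rises to a double bond, and C1-C9 drops to a single bond. The step starts from one molecule and ends in two.

The reactant, `COC(=O)C[C@@H:4]1[CH:1]=[CH:9][CH2:5]O1`, is a dihydrofuran, a five-membered ring of four carbons and one oxygen. The ring oxygen joins C4 and C5, so both atoms that give up a hydrogen are bonded to it. C4 is also bonded to C1, C5 is also bonded to C9, and C9 and C1 share the one double bond of the ring. Each of these two alkene carbons bears one hydrogen, and neither hydrogen is among the bonds that change.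

C4 is the stereocentre as drawn. Besides H4, it bears the side chain, a methylene carbon that links the ring to the carbonyl carbon of a methyl ester group. No bond of that side chain changes. C5 is a ring methylene carbon, bearing H5 and another hydrogen, and that other hydrogen stays on C5. Both carbon-oxygen bonds of the ring remain in place as drawn.

The organic product, `COC(=O)C[c:4]1[cH:1][cH:9][cH:5]o1`, is a furan: its ring now holds two double bonds, C4 bears the side chain and no hydrogen, C5 bears one hydrogen, and the stereocentre is gone. The other product, `[H][H]`, is the molecule made of H4 and H5.

Both barriers count from the reactant at its lowest located minimum, at B3LYP-D3(BJ)/def2-SVP, with geometries and harmonic frequencies of that level, as an ideal gas at 298.15 K and 1 atm; in this class one molecule passes through the saddle point. From electronic to Gibbs free energy a barrier adds three changes: zero-point energy, thermal enthalpy, and entropy times minus the temperature. 51.6 kcal/mol in electronic energy, 47.3 kcal/mol in free energy: a correction of -4.3 kcal/mol. Four in five of 159 counted reactions of the class show a correction from -4.8 kcal/mol to -3.7 kcal/mol, median -4.1 kcal/mol; here it lies inside that range. A margin of 0.7 kcal/mol around the electronic barrier less 4.1 kcal/mol took in at least four in five of these reactions: keep it for a further reaction. Here: 47.5 kcal/mol with the median correction, 47.3 kcal/mol by the calculation: 0.2 kcal/mol apart, inside the margin.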